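Student: How close can one come to the barrier and the transition state geometry of this amine transfer from the drawn structures alone?

Let us begin with what the forecaster could see. It had the reactant `C[C:7](N)([NH2:2])[NH:9]/[CH:1]=N/N`, the two products `[H]/[N:9]=[C:7](\C)N` and `N/N=[CH:1]/[NH2:2]`, the list of bonds that change, and the method and medium to be used. It had no energy, no length, no bond order and no charge from the calculation.

The structures themselves say this much. C7 carries a methyl group and three nitrogen atoms, among them N2 and N9. N9 links C7 to C1, and C1 is doubly bonded to a nitrogen that bears a terminal amino group. In the step N2-C1 forms, while N9-C1 breaks and C7-N2 breaks. The reacting atoms C7, N2, C1 and N9 make up a ring of four atoms at the transition state.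

From this the forecaster reasoned that all changes would happen in one exchange around the four atoms. It thought that the departure of N2 from C7 should be helped by the lone pairs of the nitrogen atoms that stay on C7. The forecaster judged the reactant to be high in energy, and it expected this to bring the barrier down relative to an ordinary shift through four centres. It also argued that the bent partial bonds of so small a ring should carry a real cost, and its barrier was a guess weighed between these two thoughts. For the geometry, the forecaster assumed that leaving C7 would be easier than attacking C1. It therefore expected a stretched C7-N2 and a forming N2-C1 that would be somewhat shorter than it. The forecaster pictured a balanced geometry overall and guessed a central transition state.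

Now to the calculation, starting with the geometry of the saddle point. The optimised structure has N2-C1 measuring 1.51 Å at the transition state, beside N2-C1 measuring 1.40 Å at the product end of the path. On this forming bond, the blind forecast of 1.85 Å for N2-C1 at the transition state was 0.34 Å too long. The bond from C7 to the migrating nitrogen comes next, with C7-N2 measuring 1.46 Å at the reactant end of the path and C7-N2 measuring 1.58 Å at the transition state. The forecast of 2.00 Å for C7-N2 was 0.42 Å too long. One more bond of the ring remains to be looked at. C7-N2 at the transition state, 1.58 Å, is shorter than N9-C1, 1.80 Å. The motion across the saddle point has a single imaginary frequency of 185i cm-1, and of the stretching of the three forming and breaking bonds in the imaginary mode, N9-C1 makes up 91%.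

For the energy a convention is needed: energies are given in electronic energy at ωB97M-V/def2-TZVP//B3LYP-D3(BJ)/def2-SVP in the gas phase, unless something else is named, and a barrier is counted from the minimum at the reactant end of the path. The climb out of the reactant comes out as a 64.2 kcal/mol barrier in electronic energy above the minimum at the reactant end of the path at ωB97M-V/def2-TZVP//B3LYP-D3(BJ)/def2-SVP in the gas phase. As to that height, the blind forecast of 32.0 kcal/mol for the barrier in electronic energy above the minimum at the reactant end of the path at ωB97M-V/def2-TZVP//B3LYP-D3(BJ)/def2-SVP in the gas phase was 32.2 kcal/mol too low.

What remains is where the saddle point lies between the two ends. A word on terms: by bond order is meant the Wiberg bond order in the IAO basis, by charge the IAO charge, at B3LYP-D3(BJ)/def2-SVP. Bond by bond, N2-C1 has covered 77% of the way to its product bond order at the transition state, and N9-C1 has covered 53% of the way to its product bond order. C7-N2 has covered 23% of the way to its product bond order. On average the three forming and breaking bonds stand at 51% of their change in bond order. Concerning the position, the blind forecast that the transition state would be central holds: the saddle point is central.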